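Bonds to make and break in `CO[C:1]([O:7][CH2:5][C:3](CC#N)=[CH2:2])=[S:8]>>CO[C:1](=[O:7])[S:8][CH2:2][C:3](CC#N)=[CH2:5]`: S8-C2 forms, O7-C5 breaks. The drawing also moves both double bonds: C1-O7 rises to a double bond, S8-C1 drops to a single bond, C5-C3 rises to a double bond, C3-C2 drops to a single bond. The methoxy group stays on C1 and the cyanomethyl arm stays on C3. Walking round the reacting atoms gives a ring of six: S8, C1, O7, C5, C3, C2, with a chair transition state.

As drawn, from left to right, this step is a concerted [3,3] rearrangement of an O-allylic thiono compound to the S-allylic thiolo compound.

Open questions for later me: how high is the saddle point above the reactant, and how far does that figure move with the kind of energy, the level and the medium I quote it in?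

Home convention: the setting, unless another is named: electronic energy, ωB97M-V/def2-TZVP//B3LYP-D3(BJ)/def2-SVP, the gas phase; a barrier is measured from the reactant at its lowest located minimum. On that footing the step has a barrier of 32.8 kcal/mol at ωB97M-V/def2-TZVP//B3LYP-D3(BJ)/def2-SVP in the gas phase, in electronic energy, above the reactant at its lowest located minimum.

Same saddle point from here on, only the bookkeeping changes. Zero-point energy comes in next, and the step stands at a barrier of 31.0 kcal/mol at ωB97M-V/def2-TZVP//B3LYP-D3(BJ)/def2-SVP in the gas phase, in electronic energy with zero-point energy, above the reactant at its lowest located minimum. The enthalpy of activation is the difference in enthalpy between the transition state and the reactant. For this step the enthalpy figure is a barrier of 30.9 kcal/mol at ωB97M-V/def2-TZVP//B3LYP-D3(BJ)/def2-SVP in the gas phase, in enthalpy, above the reactant at its lowest located minimum. Free energy with harmonic modes brings a barrier of 31.4 kcal/mol at ωB97M-V/def2-TZVP//B3LYP-D3(BJ)/def2-SVP in the gas phase, in free energy (harmonic, 1 atm), above the reactant at its lowest located minimum. Treating the low modes after Grimme gives a barrier of 31.3 kcal/mol at ωB97M-V/def2-TZVP//B3LYP-D3(BJ)/def2-SVP in the gas phase, in free energy (low modes after Grimme, 1 atm), above the reactant at its lowest located minimum. Standard state next: moving to the molar one, the harmonic treatment has a barrier of 31.4 kcal/mol at ωB97M-V/def2-TZVP//B3LYP-D3(BJ)/def2-SVP in the gas phase, in free energy (harmonic, 1 M), above the reactant at its lowest located minimum, and the low-mode treatment has a barrier of 31.3 kcal/mol at ωB97M-V/def2-TZVP//B3LYP-D3(BJ)/def2-SVP in the gas phase, in free energy (low modes after Grimme, 1 M), above the reactant at its lowest located minimum. Counted as shifts at the geometry's own level, going from electronic energy to electronic energy with zero-point energy at B3LYP-D3(BJ)/def2-SVP in the gas phase lowers the barrier, counted from the reactant at its lowest located minimum, by 1.8 kcal/mol, and going from electronic energy to enthalpy at B3LYP-D3(BJ)/def2-SVP in the gas phase lowers the barrier, counted from the reactant at its lowest located minimum, by 1.9 kcal/mol. On to free energy there: going from electronic energy to free energy (harmonic, 1 atm) at B3LYP-D3(BJ)/def2-SVP in the gas phase lowers the barrier, counted from the reactant at its lowest located minimum, by 1.4 kcal/mol.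

Now the geometries stay fixed and the level changes. On the geometries optimised at B3LYP-D3(BJ)/def2-SVP, the saddle point's and those of the minima on both sides, the barrier in electronic energy above the reactant at its lowest located minimum in the gas phase comes to 27.5 kcal/mol at B3LYP-D3(BJ)/def2-SVP, 26.2 kcal/mol at B3LYP-D3(BJ)/6-31G(d), 26.5 kcal/mol at B3LYP-D3(BJ)/def2-TZVP, 30.3 kcal/mol at PBE0-D3(BJ)/def2-SVP and 32.8 kcal/mol at ωB97M-V/def2-TZVP. Against the geometry's own level, in electronic energy in the gas phase, the change from B3LYP-D3(BJ)/def2-SVP to B3LYP-D3(BJ)/6-31G(d)//B3LYP-D3(BJ)/def2-SVP lowers the barrier, counted from the reactant at its lowest located minimum, by 1.3 kcal/mol. Against the same reference, in electronic energy in the gas phase, the change from B3LYP-D3(BJ)/def2-SVP to PBE0-D3(BJ)/def2-SVP//B3LYP-D3(BJ)/def2-SVP raises the barrier, counted from the reactant at its lowest located minimum, by 2.8 kcal/mol.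

Solvent comes last, two continuum models for each of two solvents. With the first solvent, the barrier, counted from the reactant at its lowest located minimum, falls by 1.8 kcal/mol on the way from the gas phase into a conductor-like polarizable continuum model of acetonitrile, at B3LYP-D3(BJ)/def2-SVP, in electronic energy, and the barrier, counted from the reactant at its lowest located minimum, falls by 2.0 kcal/mol on the way from the gas phase into the SMD (solvation model based on density) continuum model of acetonitrile, at B3LYP-D3(BJ)/def2-SVP, in electronic energy. With the second solvent, the barrier, counted from the reactant at its lowest located minimum, moves by 1.0 kcal/mol, which counts as about the same, on the way from the gas phase into a conductor-like polarizable continuum model of toluene, at B3LYP-D3(BJ)/def2-SVP, in electronic energy, and the barrier, counted from the reactant at its lowest located minimum, moves by 0.9 kcal/mol, which counts as about the same, on the way from the gas phase into the SMD (solvation model based on density) continuum model of toluene, at B3LYP-D3(BJ)/def2-SVP, in electronic energy.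

Last, where the step leads. The step ends with a -19.9 kcal/mol reaction energy at ωB97M-V/def2-TZVP//B3LYP-D3(BJ)/def2-SVP in the gas phase, in electronic energy, between the minima at the two ends of the path. The geometry's own level has a -17.8 kcal/mol reaction energy at B3LYP-D3(BJ)/def2-SVP in the gas phase, in electronic energy, between the minima at the two ends of the path.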